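Let us start with what the forecaster could see and what it could not. It saw the two structures, the bonds that change, the level, the medium and the question asked. It saw no number of the calculation. We put the same step on the board: `O=c1o[cH:3][c:2](-c2ccccc2)[cH:5][cH:9]1.FC(F)(F)[C:8]#[CH:7]>>O=C1O[C@@H:3]2[C:2](c3ccccc3)=[CH:5][C@H:9]1[CH:7]=[C:8]2C(F)(F)F`.

The step drawn here, read from left to right, is a Diels-Alder reaction of a 2-pyrone with an alkyne.

Partner A is `O=c1[cH:9][cH:5][c:2](-c2ccccc2)[cH:3]o1`, which bears C2, C3, C5 and C9, and partner B is `[CH:7]#[C:8]C(F)(F)F`, which bears C7 and C8. Partner A is a six-membered ring with one ring oxygen and a carbonyl group. Going round from that oxygen we meet C3, then C2 with its phenyl group, then C5, then C9, and C9 is bonded to the carbonyl carbon. In partner B, C8 carries the trifluoromethyl group and C7 carries a hydrogen. Two bonds form, C9-C7 and C3-C8, and no bond breaks. In the product as drawn, C5-C2 is a double bond, C2-C3 and C9-C5 are single bonds, and C7-C8 is a double bond.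

Now the forecaster's reasoning. The forecaster reasoned that the ring carbonyl would leave the diene poor in electrons. It judged that the trifluoromethyl group would activate the alkyne only modestly, and it expected a mediocre orbital match. It thought that bringing two molecules together would carry a large entropic cost. From these points the forecaster arrived at one figure for the barrier in free energy.

The forecaster expected the two new bonds to differ in length. It reasoned that C9-C7 would be the shorter bond because it joins the carbon beside the carbonyl to the open alkyne end. It thought that C3-C8 would be the longer bond because the trifluoromethyl group and the neighbouring phenyl group would stand in its way. The forecaster pictured the ring as still unclosed at the top of the climb. It concluded that the transition state would sit roughly midway between reactants and product.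

We turn to the calculation. What follows is free energy (low modes after Grimme, 1 M) at ωB97M-V/def2-TZVP on geometries from B3LYP-D3(BJ)/def2-SVP in the gas phase wherever nothing else is named, with each barrier counted from the separated molecules. Between the two ends of the step the calculation finds a -31.8 kcal/mol reaction energy in free energy (low modes after Grimme, 1 M) between the separate, relaxed molecules of the two sides at ωB97M-V/def2-TZVP//B3LYP-D3(BJ)/def2-SVP in the gas phase.

How high is the top of the climb? We begin with the cost of distortion beside the interaction of the two partners. The 16.5 kcal/mol of electronic energy to distort partner A, the 12.8 kcal/mol of electronic energy to distort partner B and the electronic interaction energy of -16.5 kcal/mol between them add up to the barrier of 12.8 kcal/mol in electronic energy above the separated molecules at B3LYP-D3(BJ)/def2-SVP in the gas phase. Moving to free energy, with the saddle point and the minima on both sides kept as optimised at B3LYP-D3(BJ)/def2-SVP, the barrier in free energy (low modes after Grimme, 1 M) above the separated molecules in the gas phase comes to 25.1 kcal/mol at B3LYP-D3(BJ)/def2-SVP, 29.0 kcal/mol at B3LYP-D3(BJ)/def2-TZVP, 28.0 kcal/mol at M06-2X/6-311+G(d,p), 27.0 kcal/mol at M06-2X/6-31G(d) and 29.5 kcal/mol at ωB97M-V/def2-TZVP. The blind forecast of 32.0 kcal/mol for the barrier in free energy (low modes after Grimme, 1 M) above the separated molecules at ωB97M-V/def2-TZVP//B3LYP-D3(BJ)/def2-SVP in the gas phase lies 2.5 kcal/mol over the calculated value.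

Now the geometry of the top itself, which the calculation locates as a transition state with a single imaginary frequency of 457i cm-1. We take the bond at C9, where the optimised structure has a C9-C7 distance of 2.31 Å at the transition state. The forecast of 2.18 Å for C9-C7 is 0.13 Å shorter than the calculated value and counts as a hit. At the other new bond the computed structure has a C3-C8 distance of 2.19 Å. The forecast of 2.30 Å for C3-C8 is 0.11 Å longer than the calculated value and counts as a hit. Side by side, C3-C8 at the transition state, 2.19 Å, is shorter than C9-C7, 2.31 Å. The forecast that C9-C7 would be the shorter bond does not hold. Then there is the motion across the top. Of the stretching of the two forming bonds in the imaginary mode, C3-C8 makes up 54%.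

Next, the bonding at the transition state. Charges are IAO charges and bond orders are Wiberg bond orders in the IAO basis, at B3LYP-D3(BJ)/def2-SVP. The new bonds appear as C9-C7 with a bond order of 0.29 at the transition state and C3-C8 with a bond order of 0.33. Around the ring of partner A we read C5-C2 with a bond order of 1.38, C9-C5 with a bond order of 1.44 and C2-C3 with a bond order of 1.33. Partner B has C7-C8 with a bond order of 2.46. The two forming bonds have made 32% of their change in bond order on average. The blind forecast that the transition state would be central does not hold: this is an early transition state.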